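`CC(C)(C)O[C:7](=[CH2:3])[CH2:4][Se@@:6](C)=[O:5]>>CC(C)(C)O[C:7]([CH2:3][O:5][Se:6]C)=[CH2:4]`

`CCO[C:7](=[CH2:3])[CH2:4][Se@:6](C)=[O:5]>>CCO[C:7]([CH2:3][O:5][Se:6]C)=[CH2:4]`

The pair shown is made of two reactions of a single class: each time, from left to right as drawn, a [2,3]-sigmatropic rearrangement of an allylic sulfoxide or selenoxide (the Mislow-Evans type).

The single change between the two structures is the group on the oxygen at C7: a tert-butyl group in the tert-butoxy member, whose reaction is drawn on the top line, and an ethyl group in the ethoxy member, drawn beneath it. On the left-hand side each member is an allylic selenoxide: C7 is double-bonded to the terminal carbon C3 and singly bonded to C4, and C4 carries Se6, which holds a methyl group and the doubly bonded oxygen O5. On the right-hand side C3 carries O5, O5 carries Se6, and C4 is now the terminal carbon. The bond changes are the same in both members. C3-O5 forms, a bond that the left-hand side lacks. C4-Se6 breaks. C7-C4 rises to a double bond. C3-C7 drops to a single bond. Se6-O5 drops to a single bond. The tert-butoxy or ethoxy group stands on C7 on both sides, directly on an atom whose bonds change and one atom away from C3 and C4.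

Reactants and products keep their gas-phase structures, and the solvent model is applied to these in a single-point calculation; the level B3LYP-D3(BJ)/def2-SVP and electronic energy are common to the four reaction energies; a difference of 1.0 kcal/mol or less is too close to call; above that, the lower reaction energy is the more negative or less positive one; either member's reaction energy is a difference between the reactant and the product, each at its lowest located minimum: right-hand side less left-hand side.

The tert-butoxy member's reaction energy in the gas phase amounts to -16.8 kcal/mol, the ethoxy member's to -17.7 kcal/mol: too close to call, the difference being 0.9 kcal/mol.

In a conductor-like polarizable continuum model of acetonitrile the reaction energy of the tert-butoxy member is -12.1 kcal/mol and that of the ethoxy member -13.8 kcal/mol, so that the ethoxy member lies 1.7 kcal/mol lower.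

Subtracting the tert-butoxy member's reaction energy from the ethoxy member's gives the energy of a formal exchange: the ethoxy member's reaction forwards, the tert-butoxy member's backwards.

The shifts from the gas phase to the conductor-like model of acetonitrile are +4.7 kcal/mol (the tert-butoxy member) and +3.9 kcal/mol (the ethoxy member); with its sign, the difference is -0.9 kcal/mol before and -1.7 kcal/mol after the change, 0.8 kcal/mol apart.

From 59 reactions of this class 66 pairs were formed and counted: one reaction energy shifts by 4.7 kcal/mol and a pair's difference by 0.5 kcal/mol (median sizes); in eight pairs out of ten the difference changes by 1.0 kcal/mol at most; 39 pairs can be ranked in the gas phase, and in the conductor-like model of acetonitrile the ranking is unchanged in 26, reversed in none and lost, as too close, in 13; this pair is one of the pairs counted for the class.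

For one more pair from the class, carry the difference in the gas phase over unchanged; eight times out of ten the difference in the conductor-like model of acetonitrile lies within 1.0 kcal/mol of that; the lower member stays the lower in 26 of 39 pairs that can be ranked; single reaction energies are shifted at least twice as much, 4.7 kcal/mol against 0.5 kcal/mol in the median; the 1.0 kcal/mol reflects how the differences scatter, not how accurate the continuum model is.

In this pair the difference changes by 0.8 kcal/mol, within the rule's 1.0 kcal/mol; and a ranking is possible in the conductor-like model of acetonitrile (the ethoxy member lower) but not in the gas phase.

How often such an estimate holds was counted on some computed cases of the class; for further cases it may hold less often.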